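What can be read off the drawing before any number is asked for? The reactant is `C/[C:6](C[C:7](=O)[OH:1])=[N:4]\N`. C6 carries a methyl group, a methylene group and the double bond to N4. N4 in turn bears a terminal amino group. The methylene group links C6 to C7, the carbon of the carboxylic acid, and C7 holds a carbonyl oxygen and the hydroxyl oxygen O1. The product is `C[C@@:6]1([N:4](N)[OH:1])C[C:7]1=O`. To get there, C7-C6 forms, so a ring of three carbons closes through the methylene group. C7-O1 breaks. O1-N4 forms, so the hydroxyl group ends up on nitrogen. C6-N4 drops to a single bond. The four reacting atoms make a ring of four in the transition state.

What would one guess from this alone? The forecaster reasoned that C6 would attack the acid carbon C7 as the opening event. It reasoned that this attack would push charge onto N4, so that N4 could then take up O1 as it leaves C7. The forecaster therefore expected ring closure to come before the loss of the hydroxyl group from C7, and it expected a path in two stages over a single saddle point. The forecaster judged the product to be unfavourable, with a small ring and a weak nitrogen-oxygen bond in place of a carbon-oxygen bond. It argued that the transition state should therefore be late. The forecaster expected the barrier to be very large and named a figure for it.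

What must be fixed before the path can be followed? The conventions. For the energies, energies are given in electronic energy at B3LYP-D3(BJ)/def2-SVP in the gas phase, unless something else is named, and a barrier is counted from the minimum at the reactant end of the path. For the bonds, by bond order is meant the Wiberg bond order in the IAO basis, by charge the IAO charge.

Where do the four atoms stand at the start of the stretch? The things to look at are the gap from C7 to C6, the gap from O1 to N4, and the hydroxyl bond at C7. The calculation gives this answer: 2% into the stretch of the path in which the bonds change, the electronic energy at B3LYP-D3(BJ)/def2-SVP in the gas phase stands at 42.0 kcal/mol above the minimum at the reactant end of the path; C7-C6 is 2.12 Å long (bond order 0.07), O1-N4 is 2.33 Å long (0.01), C7-O1 is 1.39 Å long (0.98).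

What has to be known next is the height of the top. The calculation gives a barrier of 105.8 kcal/mol in electronic energy above the minimum at the reactant end of the path at B3LYP-D3(BJ)/def2-SVP in the gas phase. A second treatment of the same geometries gives a barrier of 108.5 kcal/mol in electronic energy above the minimum at the reactant end of the path at ωB97M-V/def2-TZVP//B3LYP-D3(BJ)/def2-SVP in the gas phase. On the height, the blind forecast of 65.0 kcal/mol for the barrier in electronic energy above the minimum at the reactant end of the path at B3LYP-D3(BJ)/def2-SVP in the gas phase came out 40.8 kcal/mol too low.

Where on the stretch does that top lie? According to the calculation, the transition state comes at 61% of the stretch of the path in which the bonds change. On the position, the blind forecast that the transition state would be late holds: judged by how far the bond changes have come, the transition state is late.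

Do the two new bonds keep pace with each other? The calculation finds that along the path O1-N4 lags behind C7-C6. And the ring closure against the departure of the hydroxyl group from C7? On that sequence, the blind forecast that C7-C6 would change before C7-O1 along the path stays open: the calculation does not settle it. How many stages does the path have? On the shape, the forecast that the path would run in two stages does not hold: along the path the bonds change in one stage.

What remains is the far end of the stretch. The same three distances are the ones to check there, along with the energy that is left. By the calculation, 99% into the stretch of the path in which the bonds change, the electronic energy at B3LYP-D3(BJ)/def2-SVP in the gas phase stands at 93.1 kcal/mol above the minimum at the reactant end of the path; C7-C6 is 1.49 Å long (bond order 0.90), O1-N4 is 1.53 Å long (0.86), C7-O1 is 2.25 Å long (0.08).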